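In `c1coc([C:1](c2ncco2)=[CH:7][CH2:6][N:3]=[N+:4]=[N-:9])n1>>c1coc([C:1](c2ncco2)([N:9]=[N+:4]=[N-:3])[CH:7]=[CH2:6])n1`, the bond to be made is N9-C1 and the bond to be broken is N3-C6. The step drawn here, read from left to right, is a [3,3]-sigmatropic shift of an allylic azide (Winstein rearrangement). The reactant carries its azide group on C6, a methylene carbon bonded through N3. C6 is joined to C7, a carbon bearing one hydrogen, and C7 is double-bonded to C1. C1 bears no hydrogen and carries two oxazole rings, each attached through the ring carbon that lies between its ring oxygen and its ring nitrogen. Within the azide group, N3, N4 and N9 form a chain linked by two double bonds. N4 bears a formal positive charge, and N9, the terminal atom, bears a formal negative charge. The new bond N9-C1 joins this terminal nitrogen to the carbon that holds the two rings. C7-C1 drops to a single bond, and C6-C7 rises to a double bond. In the product, C1 is a saturated carbon with four substituents: N9, C7 and the two oxazole rings. C6 and C7 now form a terminal vinyl group, with C6 as its methylene end. The azide group is bonded to carbon through N9, and N3 is its terminal atom, with the formal negative charge. The geometries come from B3LYP-D3(BJ)/def2-SVP; the barriers, electronic energies in the gas phase, count from the reactant at its lowest located minimum. 27.2 kcal/mol at B3LYP-D3(BJ)/def2-SVP, 32.0 kcal/mol at ωB97M-V/def2-TZVP: this step's barrier moves by +4.8 kcal/mol between the two. Its class, 71 steps computed alike, has a median of +2.5 kcal/mol for that change, with eight of ten from +2.1 kcal/mol to +3.3 kcal/mol: this step lies over the upper end of that span. For a next step computed alike expect the barrier at ωB97M-V/def2-TZVP within 0.8 kcal/mol of its barrier at B3LYP-D3(BJ)/def2-SVP plus the class's median: of the steps counted, eight of ten or more bear that out. With nothing added this step's barriers at B3LYP-D3(BJ)/def2-SVP and at ωB97M-V/def2-TZVP lie 4.8 kcal/mol apart; the class's median added gives a sum of 29.7 kcal/mol, 2.3 kcal/mol away: outside the allowance. This step is itself among the 71 steps counted.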